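Bonds to account for in `O=[C:1]1[CH2:8]/[C:3](=C/c2ccncc2)[O:5]1>>O=[C:1]=[CH2:8].C(c1ccncc1)=[C:3]=[O:5]`: C8-C3 and C1-O5 break, no pair of atoms gets a bond it lacked, C8-C1 rises to a double bond, and O5-C3 rises to a double bond. As drawn, from left to right, this step is a [2+2] cycloreversion of a 4-alkylidene beta-lactone to two ketenes. The left side is one molecule, `O=[C:1]1[CH2:8]/[C:3](=C/c2ccncc2)[O:5]1`, built on a four-membered ring of C1, C8, C3 and O5. C1 is the lactone carbonyl carbon, with its oxygen outside the ring. C8 is the ring methylene, carrying two hydrogens. C3 is the alkylidene carbon: outside the ring it has a double bond to a methine carbon, and that methine carbon bears a pyridine ring, attached at the position para to the pyridine nitrogen. O5 is the ring oxygen, joined to both C3 and C1. The two bonds that break share no atom, and each ring atom stays with one of its two remaining ring neighbours. The right side is two molecules. The parent ketene `O=[C:1]=[CH2:8]` holds C1 and C8, and its C8 end carries hydrogens alone. The substituted ketene `C(c1ccncc1)=[C:3]=[O:5]` holds C3 and O5, with O5 as its carbonyl oxygen and the pyridine-bearing methine carbon as its substituted end. C1 and C3 each end as the central carbon of a ketene, with two double bonds. The geometries, the harmonic frequencies and the energies all come from one level, B3LYP-D3(BJ)/def2-SVP in the gas phase; the class is one in which one molecule becomes two; both reaction energies are taken between the separate, relaxed molecules of the two sides, the reactant side's energy being taken off the product side's. For this step the calculation gives a reaction energy of 28.1 kcal/mol in electronic energy and of 22.8 kcal/mol with zero-point energy: its correction is -5.3 kcal/mol. Every vibration keeps some energy even at absolute zero, its zero-point energy; one molecule ends as two, so some vibrations have turned into free motion, and the product side holds less zero-point energy. Taking every class together, over 8,144 computed steps in which one molecule becomes two, none larger than 24 non-hydrogen atoms, -3.8 kcal/mol is the median correction, and from -5.0 kcal/mol to -2.4 kcal/mol lie four in five; where no class is known, take 3.8 kcal/mol off the electronic reaction energy and keep a margin of 1.4 kcal/mol. Counting this class alone, 54 steps give a median correction of -4.9 kcal/mol, four in five between -5.3 kcal/mol and -4.5 kcal/mol; the step told here stands at the lower end of that range. The reaction energy with zero-point energy of a further step of this class is estimated by its electronic reaction energy less 4.9 kcal/mol, the margin being 0.4 kcal/mol, as far as that range reaches from the median; such a margin covers the correction alone and says nothing of how accurate either reaction energy is. Worked on this step, the rule by the count of molecules gives 24.3 kcal/mol; computed: 22.8 kcal/mol; 1.5 kcal/mol apart, outside the count's margin of 1.4 kcal/mol. The class's rule yields 28.1 kcal/mol less 4.9 kcal/mol, that is 23.2 kcal/mol, and leaves 0.4 kcal/mol to the computed 22.8 kcal/mol: inside the class's margin of 0.4 kcal/mol; of the two the class's rule lands nearer.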